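Notes on one pair, for later use.

`CC(C)/[CH:9]=[S+:7]/[O-:6].Fc1ccccc1[CH:2]=[CH2:5]>>CC(C)[C@@H:9]1[S:7][O:6][C@@H:2](c2ccccc2F)[CH2:5]1`

`CC(C)/[CH:9]=[S+:7]/[O-:6].C1CC1[CH:2]=[CH2:5]>>CC(C)[C@H:9]1[S:7][O:6][C@H:2](C2CC2)[CH2:5]1`

The two reactions shown share their class: either one, taken from left to right as drawn, is a 1,3-dipolar cycloaddition of a sulfine (a thiocarbonyl oxide) to an alkene.

Same in both reactions: the sulfine on the left-hand side, with an isopropyl group on C9, a double bond from C9 to S7, a formal positive charge on S7 and a formal negative charge on O6. Beside it stands a terminal alkene, C2 double-bonded to C5, where C5 is a bare methylene end. The right-hand side of each reaction is one molecule: a five-membered ring running C9, S7, O6, C2, C5 and back to C9, with one sulfur, one oxygen and three carbons, and with no formal charges. Two new bonds close that ring: C9-C5 forms, and O6-C2 forms. C9-S7 drops to a single bond. C5-C2 drops to a single bond. The one group that changes is the substituent on C2: a 2-fluorophenyl group in the 2-fluorophenyl member, a cyclopropyl group in the cyclopropyl member. In both members, on both sides, it is bonded directly to C2, an atom whose bonds change. On the left-hand side C2 is an alkene carbon; on the right-hand side C2 is the ring carbon bonded to O6 and C5. The fluorine of the 2-fluorophenyl group stands on the aromatic carbon next to the one bonded to C2.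

A difference of 1.0 kcal/mol or less is too close to call; above that, the lower reaction energy is the more negative or less positive one; one definition serves both members: right-hand side less left-hand side, taken between the separate, relaxed molecules of the two sides; reactants and products keep the structures optimised at B3LYP-D3(BJ)/def2-SVP, at whichever level their energy is computed; the reaction energies compared are electronic ones, for the gas phase. At B3LYP-D3(BJ)/def2-SVP, -44.6 kcal/mol is computed as the reaction energy of the 2-fluorophenyl member, -45.3 kcal/mol as that of the cyclopropyl member; with a difference of 0.7 kcal/mol no lower member is named. For the reaction energy at B3LYP-D3(BJ)/def2-TZVP the calculation returns -26.1 kcal/mol for the 2-fluorophenyl member and -27.3 kcal/mol for the cyclopropyl member, so that the cyclopropyl member lies 1.2 kcal/mol lower. On paper, the cyclopropyl member's reaction forwards and the 2-fluorophenyl member's backwards add up to an exchange, whose energy is the cyclopropyl member's reaction energy less the 2-fluorophenyl member's. Putting B3LYP-D3(BJ)/def2-TZVP in place of B3LYP-D3(BJ)/def2-SVP shifts the 2-fluorophenyl member's reaction energy by +18.5 kcal/mol and the cyclopropyl member's by +18.0 kcal/mol; the difference between the two changes by 0.5 kcal/mol, from -0.7 kcal/mol to -1.2 kcal/mol. From 376 reactions of this class 480 pairs were formed and counted: this change of level shifts a reaction energy by 18.3 kcal/mol and the difference within a pair by 0.6 kcal/mol, median sizes; in eight pairs out of ten the difference changes by at most 1.5 kcal/mol; a lower member can be named at B3LYP-D3(BJ)/def2-SVP in 374 pairs: at B3LYP-D3(BJ)/def2-TZVP the same member is lower in 329, the other in 2, and the call is too close in 43; the pairs counted for the class include this pair. For one more pair from the class, estimate the difference at B3LYP-D3(BJ)/def2-TZVP by the one at B3LYP-D3(BJ)/def2-SVP; eight times out of ten the two lie within 1.5 kcal/mol; the ranking is kept in 329 of 374 ranked pairs; one reaction energy alone shifts by 18.3 kcal/mol in the median, at least double the 0.6 kcal/mol of a difference; the accuracy of either level is not what these counts test. In this pair the difference changes by 0.5 kcal/mol, within the rule's 1.5 kcal/mol; and a ranking is possible at B3LYP-D3(BJ)/def2-TZVP (the cyclopropyl member lower) but not at B3LYP-D3(BJ)/def2-SVP.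

How often such an estimate holds was counted on some computed cases of the class; for further cases it may hold less often.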